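Take the drawing of the reactant, `CC(=O)c1ccc([C:3]2=[CH:6][CH2:5][S:2](=O)(=O)[CH2:8]2)cc1`, and read it slowly with me. You have a five-membered ring that holds four carbons and one sulfur. Going round it you meet C3, C6, C5, S2 and C8. The sulfur, S2, carries two oxygens, and a methylene carbon sits on each side of it: C5 on one side and C8 on the other. C3 and C6 share the ring double bond. C3 also carries a phenyl ring with an acetyl group at its para position, while C6 carries only a hydrogen. So C8 is bonded to the carbon with the aryl ring, and C5 is bonded to the carbon without it.

Now look at what comes out: `[CH2:5]=[CH:6][C:3](=[CH2:8])c1ccc(C(C)=O)cc1` and `O=[S:2]=O`. Which bonds have to change? C5-S2 and C8-S2 break, so the sulfur leaves with both its oxygens. C5-C6 rises to a double bond, C3-C8 rises to a double bond, and C6-C3 drops to a single bond. The aryl ring and the acetyl group keep all their bonds as drawn.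

As drawn, from left to right, this step is a cheletropic loss of sulfur dioxide from a 3-sulfolene to a diene.

What would you predict from the structures alone? Put yourself in the place of a forecaster who has seen no number. The forecaster reasoned that no intermediate would appear on the way. The path should therefore run over a single transition state in one stage.

Next comes the height of the barrier. The forecaster thought that the step would need heat but no harsh conditions. It expected the forming conjugation with the aryl ring to stabilise the transition state slightly. The remote acetyl group was expected to have little effect. The forecaster guessed a value for the barrier from these thoughts.

And the two breaking bonds? The forecaster judged that they were not equivalent. It argued that a loosening of C5-S2 would spread allylic character over C5, C6 and C3. That character would then pass directly into the aryl ring. The forecaster reasoned that a loosening of C8-S2 would put the aryl-bearing carbon at the centre of the fragment, where it would stabilise far less. C5-S2 was therefore expected to stretch earlier than C8-S2, within the same motion.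

Where should the transition state lie? The forecaster assumed that the loss of sulfur dioxide would cost electronic energy. It concluded that the transition state should not be early. Both carbon-sulfur bonds should be elongated there and the diene partly formed, which would give a central position.

Now you can follow the path itself. The level is B3LYP-D3(BJ)/def2-SVP in the gas phase and the energies are given in electronic energy, unless something else is named; a barrier is counted from the minimum at the reactant end of the path. By bond order is meant the Wiberg bond order in the IAO basis.

Take a point on the way up and look at the two carbon-sulfur bonds. At 26% of the stretch of the path in which the bonds change the electronic energy at B3LYP-D3(BJ)/def2-SVP in the gas phase is 15.0 kcal/mol above the minimum at the reactant end of the path, with C5-S2 at 2.16 Å (bond order 0.52), C8-S2 at 1.98 Å (0.62).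

Where is the top of the climb? The transition state lies at 48% of the stretch of the path in which the bonds change. The blind forecast that the transition state would be central holds: judged by how far the bond changes have come, the transition state is central.

How high is that top? The calculation finds a barrier in electronic energy above the minimum at the reactant end of the path at B3LYP-D3(BJ)/def2-SVP in the gas phase that comes to 20.1 kcal/mol. Beside it stands a barrier in electronic energy above the minimum at the reactant end of the path at ωB97M-V/def2-TZVP//B3LYP-D3(BJ)/def2-SVP in the gas phase that comes to 33.6 kcal/mol. On the height, the blind forecast of 33.0 kcal/mol for the barrier in electronic energy above the minimum at the reactant end of the path at B3LYP-D3(BJ)/def2-SVP in the gas phase lies 12.9 kcal/mol over the calculated value.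

How many stages does the path have? The blind forecast that the path would run in one stage holds: the path has a single stage.

Do the two carbon-sulfur bonds change together or one after the other? C5-S2 reaches half of its change at 40% of the stretch of the path in which the bonds change, and C8-S2 reaches half of its change at 51% of that stretch. Concerning the sequence, the blind forecast that C5-S2 would change before C8-S2 along the path has the numbers leaning in its favour: they put C5-S2 ahead, though not by enough on every measure for a firm call.

Now go past the top and look at the same two bonds again. At 75% of the stretch of the path in which the bonds change the electronic energy at B3LYP-D3(BJ)/def2-SVP in the gas phase is 14.5 kcal/mol above the minimum at the reactant end of the path, with C5-S2 at 2.70 Å (bond order 0.10), C8-S2 at 2.49 Å (0.17). The point at 75% of that stretch is not the path's end: its energy stands 12.3 kcal/mol above the minimum at the product end of the path. The step has a reaction energy of 2.2 kcal/mol in electronic energy between the minima at the two ends of the path at B3LYP-D3(BJ)/def2-SVP in the gas phase. B3LYP-D3(BJ)/def2-SVP puts this step's reaction energy too low: on the same geometries ωB97M-V/def2-TZVP gives +14.7 kcal/mol.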